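Two groups stand on the five-membered carbon ring of the molecule in `Fc1ccc([C:1]2=[CH:3][C@@H:6]([SiH3:5])[CH:9]=[CH:4]2)cc1>>Fc1ccc([C:1]2=[CH:4][C@H:9]([SiH3:5])[CH:6]=[CH:3]2)cc1`: a silyl group and a para-fluorophenyl group. The silyl group sits on C6, the one ring carbon that takes part in no double bond of the reactant, and its silicon carries the label Si5. C6 bears one hydrogen as well as Si5 and is a stereocentre. The aryl group sits on C1, and the fluorine stands para to C1 on the benzene ring. Going round the five-membered ring from C6, one meets C3, C1, C4 and C9, and then C6 again. The double bonds of the reactant join C1 to C3 and C9 to C4. Each of C3, C4 and C9 bears one hydrogen and nothing else outside the ring. C1 is bonded to neither C6 nor C9, and the aryl group stands two ring bonds from each of them.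

In the product Si5 stands on C9, the ring neighbour of C6, and C9 is now the stereocentre. The double bonds there join C1 to C4 and C6 to C3. Reading the two structures against each other gives the bookkeeping of the step. Si5-C6 breaks and Si5-C9 forms, so the silyl group passes to the adjacent ring carbon, with the aryl group left on C1. C6-C3 rises to a double bond and C4-C1 rises to a double bond. C9-C4 drops to a single bond and C1-C3 drops to a single bond. Stripped of its labels, the product has the same connectivity as the reactant and the opposite configuration at its one stereocentre: the two are mirror images, and the step turns one enantiomer into the other. How high is the barrier to carrying the silyl group across?

No structure was relaxed in a solvent: each number there rests on single points at the gas-phase geometries and is set against the gas phase; energies are electronic, at B3LYP-D3(BJ)/def2-SVP, the barrier counted from the minimum at the reactant end of the path; 0.5 kcal/mol or less counts as about the same. For this passage of Si5 from C6 to C9, the calculation finds a barrier of 14.4 kcal/mol in the gas phase. Acetonitrile lowers the barrier by 0.3 kcal/mol in the conductor-like model and lowers it by 0.3 kcal/mol in SMD: both count as about the same as in the gas phase. Toluene lowers the barrier by 0.2 kcal/mol in the conductor-like model and leaves it unchanged to the tenth of a kcal/mol in SMD: both count as about the same as in the gas phase. In the conductor-like model the barrier comes out about the same in acetonitrile and in toluene: 0.1 kcal/mol apart. Charges are IAO charges. The labelled atoms are the ring carbons C1, C3, C4, C6 and C9 and the silicon Si5: Si5-C6 breaks, Si5-C9 forms, C6-C3 rises to a double bond, C4-C1 rises to a double bond, C9-C4 drops to a single bond and C1-C3 drops to a single bond. Signs aside, the labelled atoms bear about as much charge at the transition state as at the reactant end of the path. In every 100 steps computed alike whose labelled atoms bear about as much charge, signs aside, at the transition state, acetonitrile in the conductor-like model lowers the barrier in 48, raises it in 17 and leaves it about the same in 35: this step belongs to the 35 with about the same barrier; in SMD acetonitrile leaves this step's barrier about the same.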